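The bonds at stake in `O=[N+]([O-])[C@@H]1[C@@H](C2CC2)[C@H:9]2[N:4]=[N:6][C@@H:1]1[CH:2]=[N:7]2>>O=[N+]([O-])[C@@H]1[C@@H](C2CC2)[CH:9]=[N:7][CH:2]=[CH:1]1.[N:6]#[N:4]` are C1-N6 and N4-C9: two bonds break and, as drawn, none forms between atoms that were apart. As drawn, from left to right, this step is a retro-Diels-Alder loss of dinitrogen from the bicyclic adduct of an azine and an alkene. The reactant is a bicycle with C1 and C9 as its bridgehead atoms. Three bridges join them: the N6-N4 unit, the C2-N7 unit and a pair of carbons. The nitro group stands on the carbon joined to C1, the cyclopropyl group on the carbon joined to C9. With C1-N6 and N4-C9 broken, N6-N4 rises to a triple bond and leaves as dinitrogen. In the six-membered ring that remains, C1-C2 rises to a double bond, C9-N7 rises to a double bond and N7-C2 drops to a single bond.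

Two questions stay open. How high is the barrier to this loss of dinitrogen, and how far does that height differ from level to level? What energy separates the two sides?

The saddle point and the minima on both sides were optimised at B3LYP-D3(BJ)/def2-SVP in the gas phase; every other level in this discussion is a single point on those geometries. From here on, what follows is electronic energy at B3LYP-D3(BJ)/def2-SVP in the gas phase wherever nothing else is named, with each barrier counted from the reactant at its lowest located minimum. For the optimised saddle point, the calculation finds a 6.8 kcal/mol barrier at B3LYP-D3(BJ)/def2-SVP in the gas phase, in electronic energy, above the reactant at its lowest located minimum. The step as a whole carries a reaction energy of -31.1 kcal/mol at B3LYP-D3(BJ)/def2-SVP in the gas phase, in electronic energy, between the separate, relaxed molecules of the two sides.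

The first single point keeps the basis set of the optimisation and leaves out the dispersion term, and it returns a 6.3 kcal/mol barrier at B3LYP/def2-SVP//B3LYP-D3(BJ)/def2-SVP in the gas phase, in electronic energy, above the reactant at its lowest located minimum. At B3LYP-D3(BJ)/def2-SVP, in electronic energy, the D3(BJ) dispersion term moves the barrier, counted from the reactant at its lowest located minimum, by 0.5 kcal/mol, which counts as about the same. Its reaction counterpart is a reaction energy of -36.6 kcal/mol at B3LYP/def2-SVP//B3LYP-D3(BJ)/def2-SVP in the gas phase, in electronic energy, between the separate, relaxed molecules of the two sides.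

A change of basis set comes next, and with it the step shows a 6.2 kcal/mol barrier at B3LYP/6-31G(d)//B3LYP-D3(BJ)/def2-SVP in the gas phase, in electronic energy, above the reactant at its lowest located minimum. Set against B3LYP-D3(BJ)/def2-SVP, B3LYP/6-31G(d)//B3LYP-D3(BJ)/def2-SVP moves the barrier, counted from the reactant at its lowest located minimum, by 0.6 kcal/mol, which counts as about the same, both in electronic energy in the gas phase. Beside this barrier stands a reaction energy of -34.8 kcal/mol at B3LYP/6-31G(d)//B3LYP-D3(BJ)/def2-SVP in the gas phase, in electronic energy, between the separate, relaxed molecules of the two sides.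

The next single point changes both the functional and the basis set, and it returns a 9.3 kcal/mol barrier at M06-2X/6-311+G(d,p)//B3LYP-D3(BJ)/def2-SVP in the gas phase, in electronic energy, above the reactant at its lowest located minimum. Set against B3LYP-D3(BJ)/def2-SVP, M06-2X/6-311+G(d,p)//B3LYP-D3(BJ)/def2-SVP raises the barrier, counted from the reactant at its lowest located minimum, by 2.5 kcal/mol, both in electronic energy in the gas phase. For the two sides, the calculation has a reaction energy of -34.6 kcal/mol at M06-2X/6-311+G(d,p)//B3LYP-D3(BJ)/def2-SVP in the gas phase, in electronic energy, between the separate, relaxed molecules of the two sides.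

Another single point of that kind brings a 9.1 kcal/mol barrier at PBE0-D3(BJ)/def2-TZVP//B3LYP-D3(BJ)/def2-SVP in the gas phase, in electronic energy, above the reactant at its lowest located minimum. Set against B3LYP-D3(BJ)/def2-SVP, PBE0-D3(BJ)/def2-TZVP//B3LYP-D3(BJ)/def2-SVP raises the barrier, counted from the reactant at its lowest located minimum, by 2.3 kcal/mol, both in electronic energy in the gas phase. Its companion figure is a reaction energy of -27.1 kcal/mol at PBE0-D3(BJ)/def2-TZVP//B3LYP-D3(BJ)/def2-SVP in the gas phase, in electronic energy, between the separate, relaxed molecules of the two sides.

The final single point brings a 10.1 kcal/mol barrier at ωB97X-D/def2-TZVP//B3LYP-D3(BJ)/def2-SVP in the gas phase, in electronic energy, above the reactant at its lowest located minimum. Set against B3LYP-D3(BJ)/def2-SVP, ωB97X-D/def2-TZVP//B3LYP-D3(BJ)/def2-SVP raises the barrier, counted from the reactant at its lowest located minimum, by 3.3 kcal/mol, both in electronic energy in the gas phase. The two sides here stand at a reaction energy of -35.0 kcal/mol at ωB97X-D/def2-TZVP//B3LYP-D3(BJ)/def2-SVP in the gas phase, in electronic energy, between the separate, relaxed molecules of the two sides.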